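`Cl[C:3]1=[CH:1][CH:9]=[CH:4]C1.COC(=O)C[CH:2]=[O:5]`

Six atoms make up the ring at the saddle point in which the bonds change: C3, C1, C9, C4, C2 and O5. They belong to this reaction: `Cl[C:3]1=[CH:1][CH:9]=[CH:4]C1.COC(=O)C[CH:2]=[O:5]>>COC(=O)C[C@@H:2]1[C@@H:4]2C[C@@:3](Cl)([CH:1]=[CH:9]2)[O:5]1`. The step drawn here, read from left to right, is a hetero-Diels-Alder reaction of a diene with a heterodienophile.

What do the drawn structures say about these atoms? In `Cl[C:3]1=[CH:1][CH:9]=[CH:4]C1` a five-membered carbon ring carries the chlorine on C3, with double bonds C3 to C1 and C9 to C4, and a methylene group links C4 back to C3. In `COC(=O)C[CH:2]=[O:5]` C2 is doubly bonded to O5, and a methylene group joins C2 to the ester group.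

Which bonds must change to reach `COC(=O)C[C@H:2]1[O:5][C@:3]2(Cl)[CH:1]=[CH:9][C@H:4]1C2`? C4-C2 forms and C3-O5 forms: these are the two new bonds. C2-O5 drops to a single bond, C1-C3 drops to a single bond and C4-C9 drops to a single bond, while C9-C1 rises to a double bond. The chlorine stays on C3, the ester side chain stays on C2, and O5 now links C2 to C3.

Where does the energy come from? The saddle point and the minima on both sides were optimised at B3LYP-D3(BJ)/def2-SVP, and every other level here is a single point on those geometries. Here the level is B3LYP-D3(BJ)/def2-SVP in the gas phase, energies are told in electronic energy and a barrier is measured from the separated molecules, save where something else is named. The path computed for this step runs through the exo saddle point, though the endo one is lower in energy. How high is the barrier? The calculation finds a barrier that comes to 15.5 kcal/mol in electronic energy above the separated molecules at B3LYP-D3(BJ)/def2-SVP in the gas phase.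

What do the four single points give for the same saddle point? The first of them yields a barrier that comes to 23.5 kcal/mol in electronic energy above the separated molecules at B3LYP/def2-SVP//B3LYP-D3(BJ)/def2-SVP in the gas phase. The second returns a barrier that comes to 19.4 kcal/mol in electronic energy above the separated molecules at B3LYP-D3(BJ)/def2-TZVP//B3LYP-D3(BJ)/def2-SVP in the gas phase. With the third comes a barrier that comes to 15.6 kcal/mol in electronic energy above the separated molecules at PBE0-D3(BJ)/def2-TZVP//B3LYP-D3(BJ)/def2-SVP in the gas phase. The fourth yields a barrier that comes to 18.8 kcal/mol in electronic energy above the separated molecules at ωB97X-D/def2-SVP//B3LYP-D3(BJ)/def2-SVP in the gas phase.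

What of the step as a whole, from the two molecules to the bicyclic product? The calculation arrives first at a reaction energy that comes to -11.5 kcal/mol in electronic energy between the separate, relaxed molecules of the two sides at B3LYP-D3(BJ)/def2-SVP in the gas phase. Then comes a reaction energy that comes to -4.1 kcal/mol in electronic energy between the separate, relaxed molecules of the two sides at B3LYP/def2-SVP//B3LYP-D3(BJ)/def2-SVP in the gas phase. Next stands a reaction energy that comes to -5.3 kcal/mol in electronic energy between the separate, relaxed molecules of the two sides at B3LYP-D3(BJ)/def2-TZVP//B3LYP-D3(BJ)/def2-SVP in the gas phase. After that stands a reaction energy that comes to -15.2 kcal/mol in electronic energy between the separate, relaxed molecules of the two sides at PBE0-D3(BJ)/def2-TZVP//B3LYP-D3(BJ)/def2-SVP in the gas phase. The last single point returns a reaction energy that comes to -16.3 kcal/mol in electronic energy between the separate, relaxed molecules of the two sides at ωB97X-D/def2-SVP//B3LYP-D3(BJ)/def2-SVP in the gas phase.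

What does the dispersion term do to the barrier? At B3LYP-D3(BJ)/def2-SVP, in electronic energy, the D3(BJ) dispersion term lowers the barrier, counted from the separated molecules, by 8.0 kcal/mol.

How far from the geometry's own level does the next barrier lie? From B3LYP-D3(BJ)/def2-SVP to B3LYP-D3(BJ)/def2-TZVP//B3LYP-D3(BJ)/def2-SVP the barrier, counted from the separated molecules, rises by 3.9 kcal/mol; both barriers are in electronic energy in the gas phase.

And the level after that? From B3LYP-D3(BJ)/def2-SVP to PBE0-D3(BJ)/def2-TZVP//B3LYP-D3(BJ)/def2-SVP the barrier, counted from the separated molecules, moves by 0.1 kcal/mol: the two values count as about the same; both barriers are in electronic energy in the gas phase.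

Which way does the last level lie, and by how much? From B3LYP-D3(BJ)/def2-SVP to ωB97X-D/def2-SVP//B3LYP-D3(BJ)/def2-SVP the barrier, counted from the separated molecules, rises by 3.3 kcal/mol; both barriers are in electronic energy in the gas phase.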